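`CC(=O)N(C)[C:4]1=[C:9](C(F)(F)F)[N:6](C)[C:3](=[O:2])[C:5]1=O>>CC(=O)N(C)[C:4](/[C:9](C(F)(F)F)=[N:6]/C)=[C:5]=O.[C-:3]#[O+:2]`

`C[Si](C)(C)[C:4]1=[C:9](C(F)(F)F)[N:6](C)[C:3](=[O:2])[C:5]1=O>>C[Si](C)(C)[C:4](=[C:5]=O)/[C:9](C(F)(F)F)=[N:6]/C.[C-:3]#[O+:2]`

Read from left to right, both reactions drawn here are of one class: each is a loss of carbon monoxide from a pyrrole-2,3-dione to an imidoylketene.

What stays the same in the acetyl(methyl)amino member, drawn first, and the trimethylsilyl member, drawn second, is the five-membered ring of the reactant: one nitrogen and four carbons, with two adjacent carbonyl groups and one carbon-carbon double bond. The ring nitrogen, N6, bears a methyl group, and C9 bears a trifluoromethyl group. C3 carries O2 and stands between N6 and C5; C5 carries the other carbonyl oxygen and is bonded to C4, and C4 is double-bonded to C9.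

In the same step of both reactions, N6-C3 breaks and C3-C5 breaks. The ring opens, C3 departs with O2 as carbon monoxide, and no new bond forms between separate atoms. C3-O2, drawn double in the ring, is drawn triple in carbon monoxide. N6-C9 rises to a double bond, C4-C9 drops to a single bond, and C5-C4 rises to a double bond.

The one group that is changed sits on C4. In the acetyl(methyl)amino member, C4 is attached to a nitrogen bearing a methyl and an acetyl group; in the trimethylsilyl member, it is attached to a silicon bearing three methyl groups. C4 is in neither of the two bonds that break. It stands next to C5, which loses its bond to C3.

Each reaction gives carbon monoxide and an open-chain imidoylketene, in which C4 keeps the varied group, C5 keeps its oxygen, and C9 keeps the trifluoromethyl group.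

A gap is called only where it is larger than 1.0 kcal/mol; all barriers here come from one level, B3LYP-D3(BJ)/def2-SVP, in the gas phase; a barrier means, for both members, the height above the reactant at its lowest located minimum; the geometries come from B3LYP-D3(BJ)/def2-SVP for both kinds of energy, the harmonic frequencies from the same level; a free energy here means 298.15 K and an ideal gas at 1 atm for every molecule.

The acetyl(methyl)amino member's barrier stands at 49.8 kcal/mol and the trimethylsilyl member's at 45.8 kcal/mol in electronic energy; the trimethylsilyl member's is the lower by 4.0 kcal/mol.

In free energy, the acetyl(methyl)amino member has a barrier of 44.5 kcal/mol and the trimethylsilyl member one of 41.2 kcal/mol; between the two lies a gap of 3.3 kcal/mol, the trimethylsilyl member being the lower.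

Going from electronic energy to free energy, the barrier of the acetyl(methyl)amino member moves by -5.3 kcal/mol, that of the trimethylsilyl member by -4.6 kcal/mol; the gap, the trimethylsilyl member's barrier less the acetyl(methyl)amino member's, goes from -4.0 kcal/mol to -3.3 kcal/mol: a move of 0.7 kcal/mol.

For the 218 pairs counted in this class, which 155 reactions make up, by size, the median move is 4.6 kcal/mol for a barrier and 0.3 kcal/mol for a gap, and eight gaps of ten move by 0.7 kcal/mol or less; where the gap is called in electronic energy, in 152 pairs, the order holds in free energy in 146, turns in none and is too close to call in 6; the count takes in this pair too.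

Turning to a further pair of the class, the gap in electronic energy stands for the gap in free energy, give or take 0.7 kcal/mol in eight cases of ten; against a gap's 0.3 kcal/mol, a barrier's own median move is 4.6 kcal/mol: twice as much or more; how true the harmonic treatment is lies outside these numbers.

The gap of this pair moves by 0.7 kcal/mol, which lies within the 0.7 kcal/mol that covers eight cases of ten; the order of the two holds, with the trimethylsilyl member the lower in electronic energy as in free energy.

How often such an estimate holds was counted on some computed cases of the class; for further cases it may hold less often.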